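What did the forecaster have to go on? It had the drawn structures, `CC(C)(C)O[CH:3]1[CH:6]=[CH:1][CH:9]=[CH:7]1` on the one side and `CC(C)(C)O[C:3]1=[CH:6][CH:1]=[CH:9][CH2:7]1` on the other, the list of the bonds that change, and the name of the method. It had no energy, no distance and no bond order. The drawing says this much: a five-membered carbon ring carries a tert-butoxy group and the hydrogen H3 on the saturated carbon C3, and two double bonds run through the other four ring atoms. In the product the former H3 stands on the neighbouring ring atom C7. So H3-C3 breaks and H3-C7 forms, while C3-C6 and C1-C9 rise to double bonds and C6-C1 and C9-C7 drop to single bonds.

From this the forecaster reasoned that the hydrogen would pass from C3 to C7 in one concerted move, bridging the two carbons on the way. It argued that the ring should already place origin and terminus close to each other, so that the hydrogen would need only a short way. The forecaster thought that the oxygen on C3 could stabilise whatever radical or cationic character C3 would take on as H3 leaves, and it expected a barrier somewhat below that of the unsubstituted ring for this reason. For the geometry the forecaster assumed a symmetric bridge in the parent ring as its reference. It expected the product to lie below the reactant, since the oxygen would there stand on a carbon conjugated with the diene. The forecaster inferred that this should pull the saddle point toward the reactant side, so that the breaking bond would be somewhat shorter than the reference and the forming bond somewhat longer. The forecaster judged that the two partial bonds would still be close in length, and it concluded that the bridging structure should count as central.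

What has to be known before anything else? Whether there is a saddle point of the right kind at all. The optimised structure has a single imaginary frequency of 1206i cm-1, and of the stretching of the two forming and breaking bonds in the imaginary mode, H3-C7 makes up 57%. As for the course of the path, along the path the bonds change in one stage.

Where is the hydrogen at that point? At the start the geometry shows an H3-C3 distance of 1.11 Å at the reactant end of the path. The stretched bond then appears as an H3-C3 distance of 1.30 Å at the transition state. On the bond being given up, the forecast of 1.37 Å for H3-C3 was 0.07 Å too long, which counts as a hit. The other side of the bridge has an H3-C7 distance of 1.34 Å, against an H3-C7 distance of 1.10 Å at the product end of the path. The blind forecast of 1.44 Å for H3-C7 at the transition state was 0.10 Å too long, which counts as a hit.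

Distances alone do not tell how much bonding has been handed over, and a second measure is needed. A word on that measure: the bond orders are of Wiberg's kind, in the IAO basis and the charges are IAO charges, at B3LYP-D3(BJ)/def2-SVP. The hydrogen's two bonds carry a bond order of 0.45 for H3-C3 at the transition state and a bond order of 0.41 for H3-C7. Set against their end values, H3-C3 has covered 49% of the way to its product bond order, and H3-C7 has covered 44% of the way to its product bond order. The ring takes part as well, with a bond order of 1.30 for C3-C6 and a bond order of 1.38 for C9-C7. Over the pair that holds the hydrogen, the two forming and breaking bonds have made 47% of their change in bond order on average. Concerning the place of the saddle point along the way, the blind forecast that the transition state would be central holds: the saddle point is central.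

How high is the climb, and how much does the answer depend on the method chosen? The convention comes before any energy: unless something else is named, an energy here is an electronic energy at B3LYP-D3(BJ)/def2-TZVP on geometries from B3LYP-D3(BJ)/def2-SVP in the gas phase, and a barrier is counted from the reactant at its lowest located minimum. The step as a whole comes with a reaction energy of -10.0 kcal/mol in electronic energy between the separate, relaxed molecules of the two sides at B3LYP-D3(BJ)/def2-TZVP//B3LYP-D3(BJ)/def2-SVP in the gas phase. Does a surrounding medium matter? In the polar model, going from the gas phase to the SMD (solvation model based on density) continuum model of acetonitrile at B3LYP-D3(BJ)/def2-SVP, in electronic energy, lowers the barrier, counted from the reactant at its lowest located minimum, by 1.3 kcal/mol. Across the methods, keeping the structures of the saddle point and of the minima on both sides as B3LYP-D3(BJ)/def2-SVP gave them, the barrier in electronic energy above the reactant at its lowest located minimum in the gas phase is 21.5 kcal/mol at B3LYP-D3(BJ)/def2-SVP, 21.2 kcal/mol at M06-2X/6-311+G(d,p), 20.9 kcal/mol at M06-2X/def2-TZVP, 21.8 kcal/mol at ωB97X-D/def2-TZVP and 22.6 kcal/mol at B3LYP-D3(BJ)/def2-TZVP. For this height, the blind forecast of 23.0 kcal/mol for the barrier in electronic energy above the reactant at its lowest located minimum at B3LYP-D3(BJ)/def2-TZVP//B3LYP-D3(BJ)/def2-SVP in the gas phase was 0.4 kcal/mol too high, which counts as a hit.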